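Let us start with what we can read off the board. The azide `CC[N:2]=[N+:1]=[N-:6]` has an ethyl group on N2, then N1 in the middle with its formal positive charge, and N6 at the end with its formal negative charge and no substituent. The alkene `C[C:3](C1CC1)=[CH2:5]` has two different ends: C3 carries a methyl group and a cyclopropyl ring, and C5 is a bare methylene end.

Two bonds must form, and a ring of five atoms closes. Each end of the alkene can go to either end of the azide, and that gives us a fork. On the substituted carbon at substituted nitrogen path we draw `CC[N:2]=[N+:1]=[N-:6].C[C:3](C1CC1)=[CH2:5]>>CC[N:2]1[N:1]=[N:6][CH2:5][C@:3]1(C)C1CC1`. Here N2-C3 forms, N6-C5 forms, and the product is `CCN1N=NC[C@]1(C)C1CC1`. In that ring the carbon with the methyl and cyclopropyl groups sits next to the nitrogen with the ethyl group. On the substituted carbon at terminal nitrogen path we draw `CC[N:2]=[N+:1]=[N-:6].C[C:3](C1CC1)=[CH2:5]>>CC[N:2]1[N:1]=[N:6][C@:3](C)(C2CC2)[CH2:5]1`. Here N2-C5 forms, N6-C3 forms, and the product is `CC[N:2]1[CH2:5][C@@:3](C)(C2CC2)[N:6]=[N:1]1`. In that ring the methylene carbon sits next to the ethyl-bearing nitrogen. On both paths C3-C5 drops to a single bond, and so does N2-N1.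

What would one expect from the structures alone? The forecaster mistakenly reasoned that the empty orbital of the azide would sit more heavily on N2, though that orbital is in fact larger on the terminal nitrogen, N6. It reasoned that the methyl and cyclopropyl groups would push electron density toward C5, and that the filled orbital of the alkene would be larger there. On the mistaken premise about the azide, the best orbital match would then join N2 to C5 and N6 to C3. The forecaster argued that a lead of the bond to C5 would leave positive character on C3, where the cyclopropyl group should stabilise it. The forecaster judged that C3 with its two groups would sit badly beside the ethyl-bearing N2, while bare N6 should take that carbon at small cost. The forecaster expected that the substituted carbon at terminal nitrogen path would have the lower barrier, and it guessed a size for the gap.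

The setting, unless another is named: electronic energy, ωB97M-V/def2-TZVP//B3LYP-D3(BJ)/def2-SVP, the gas phase, with a barrier measured from the separated molecules. The blind forecast that the substituted carbon at terminal nitrogen path would have the lower barrier does not hold: the barrier in electronic energy above the separated molecules at ωB97M-V/def2-TZVP//B3LYP-D3(BJ)/def2-SVP in the gas phase on the substituted carbon at substituted nitrogen path, 20.0 kcal/mol, is lower than that on the substituted carbon at terminal nitrogen path, 21.1 kcal/mol. As for the size of the gap, the blind forecast of 3.0 kcal/mol for the gap by which the substituted carbon at terminal nitrogen path would lie below the other, both barriers taken in electronic energy above the separated molecules at ωB97M-V/def2-TZVP//B3LYP-D3(BJ)/def2-SVP in the gas phase, came out 4.1 kcal/mol too large.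

Now we walk up to the two saddle points, where the reacting atoms form a ring of five atoms on each path. We need a yardstick for them: the bond orders are of Wiberg's kind, in the IAO basis, at B3LYP-D3(BJ)/def2-SVP. With that in hand, we can ask how far each new bond has come. N2-C3 has made 30% of its change in bond order at the transition state of the substituted carbon at substituted nitrogen path, and N6-C5 has made 38% of its change in bond order. We put the same question to the other saddle point. N2-C5 has made 35% of its change in bond order at the transition state of the substituted carbon at terminal nitrogen path, and N6-C3 has made 34% of its change in bond order.

Let us set the two saddle points side by side on the board. The mean share of their change in bond order that the two forming bonds have made at the transition state of the substituted carbon at substituted nitrogen path, 34%, and that at the transition state of the substituted carbon at terminal nitrogen path, 35%, are about the same. The transition state is early in both paths. The next quantity to write up is the synchronicity of each one. The synchronicity at the transition state of the substituted carbon at terminal nitrogen path, 0.99, is larger than that at the transition state of the substituted carbon at substituted nitrogen path, 0.88.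

Back to the common zero of the two separated molecules. The barrier in electronic energy above the separated molecules at ωB97M-V/def2-TZVP//B3LYP-D3(BJ)/def2-SVP in the gas phase of the substituted carbon at terminal nitrogen path lies 1.1 kcal/mol above that of the substituted carbon at substituted nitrogen path. The substituted carbon at substituted nitrogen path is favoured over the substituted carbon at terminal nitrogen path, of the paths computed.

What about the two ring products? The reaction energy in electronic energy between the separate, relaxed molecules of the two sides at ωB97M-V/def2-TZVP//B3LYP-D3(BJ)/def2-SVP in the gas phase on the substituted carbon at terminal nitrogen path, -32.5 kcal/mol, is lower than that on the substituted carbon at substituted nitrogen path, -30.6 kcal/mol.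

And what do we see at the level of the geometries? The barrier in electronic energy above the separated molecules at B3LYP-D3(BJ)/def2-SVP in the gas phase on the substituted carbon at terminal nitrogen path, 14.9 kcal/mol, is higher than that on the substituted carbon at substituted nitrogen path, 13.7 kcal/mol.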